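Here is the drawing: `c1(-n2n[cH:1][c:7]([c:2]([CH:8](C)C)c2=O)-[n:5]2[n:4]nc(C(=O)C)[c:3]2[CH3:9])ccccc1`. A student asks: how much energy does it take to turn this molecule about N5-C7?

Begin at the phenyl ring, which hangs from a ring nitrogen of the pyridazinone. Beside that nitrogen stands the ring carbonyl, and the next ring atom along is C2. From C2 the ring steps to C7, whose other ring neighbour is C1. C7 holds the bond in question, which reaches out to N5 of the triazole, a ring that carries an acetyl group further round. The motion is a turn around the bond between two aromatic rings, by way of the flat form. Next to the axis, C3 bears a methyl group, N4 is bare, C2 bears a branched alkyl carbon and C1 bears a hydrogen. Going through the plane brings C3 past C1 and N4 past C2. A neural network potential named OrbMol v2 provided both geometries and energies.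

Working from the drawing alone, the forecaster reasoned that the rings should sit far from coplanar at the start, because the isopropyl group on C2 and the methyl on C3 would clash badly if they ever met. Neither ring looked fully hindered, though, as C1 carried only H1 and N4 had only a lone pair. The forecaster took the stated flat form, with the methyl passing the small H1 and N4 passing the isopropyl group, as the easier of the planar passages. The neighbouring ring carbonyl seemed to keep the isopropyl methyls turned out of the ring plane, which left the methine H8 pointing at the triazole and pressing on N4, a moderate contact softened by weak attraction. H9 meeting H1 looked tolerable, since the wide exterior angles of the triazole eased that contact, the methyl could rotate to adapt, and the acetyl group beside C3 added only slight buttressing. Both rings were pictured splaying in the plane as the N5-C7 bond stretched a little, while the conjugation gained when flat offset only a little of the strain, both rings being electron-poor. On these grounds the forecaster settled on a modest barrier and a wide starting twist.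

Now the calculation. The potential approximates ωB97M-V in def2-TZVPD. Follow the geometry first, from the first minimum through the transition state to the second minimum, and keep the energy for the end. The twist of one ring against the other moves from about 70° through 5° at the saddle point to about 70°. On the twist at the start the forecaster named 78°, which is about 8° too wide. N5-C7 moves from 1.42 Å through 1.44 Å in the transition structure to 1.42 Å. The dihedral angle C3-N5-C7-C2 measures -173° at the saddle point. The angle N4-N5-C7 reads 119° in the transition structure, against 120° in the first minimum and 120° in the second minimum. Where C3 passes C1, H9···H1 closes to 2.00 Å in the transition structure. On the edge where N4 faces C2, the closest contact at the transition state is N4···H8 at 2.12 Å.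

Now the energy, which answers the student's line. The zero is the starting form, with gas-phase electronic energy. The turn takes an 11.7 kcal/mol barrier. The path began from one starting conformer. The end lies at 0.1 kcal/mol against the start, which counts as level. For the barrier the forecast was 10.0 kcal/mol, 1.7 kcal/mol too low. The passage with C3 facing C2 was not computed.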